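Which bonds have to be made and which have to be broken in `CC(=O)[CH:1]=[N+:2]=[N-:3].C[CH:7]=[S:4]>>CC(=O)[C@H:1]1[N:2]=[N:3][C@@H:7](C)[S:4]1`, and what do the reacting atoms carry?

As drawn, from left to right, this step is a 1,3-dipolar cycloaddition of a diazo compound to a thiocarbonyl group.

Two bonds have to be made, C1-S4 and N3-C7, and none of the bonds between the labelled atoms is broken outright. C1-N2 drops to a single bond, and S4-C7 drops to a single bond. N2-N3 is drawn as a double bond on both sides of the arrow.

The left-hand partner, `CC(=O)[CH:1]=[N+:2]=[N-:3]`, is diazoacetone: a ketone whose carbonyl carbon bears a methyl group on one side and the diazo carbon C1 on the other. C1 carries one hydrogen and is doubly bonded to N2, which carries a formal positive charge. N2 is doubly bonded to the terminal atom N3, which carries a formal negative charge. Neither nitrogen carries a hydrogen or any other group. The second partner, `C[CH:7]=[S:4]`, is thioacetaldehyde: C7 carries one hydrogen and a methyl group and is doubly bonded to S4, which is terminal and uncharged as drawn.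

The labels fix the pairing: the sulfur end of the thiocarbonyl group goes to the diazo carbon, and its carbon end goes to the terminal nitrogen.

New in the product `CC(=O)[C@H:1]1[N:2]=[N:3][C@@H:7](C)[S:4]1` is a five-membered ring of C1, N2, N3, C7 and S4, in which S4 links the two carbons on one side and the two nitrogens link them on the other. C1 now bears the acetyl group and one hydrogen, and C7 the methyl group and one hydrogen. Both are drawn as stereocentres, and no formal charge remains.

The geometries come from B3LYP-D3(BJ)/def2-SVP; the barriers, electronic energies in the gas phase, count from the separated molecules. The barrier of this step: 3.9 kcal/mol at B3LYP-D3(BJ)/def2-SVP; 7.1 kcal/mol at B3LYP-D3(BJ)/def2-TZVP; the move, +3.2 kcal/mol. That move has a median of +2.9 kcal/mol in its class (30 steps computed alike) and runs from +1.9 kcal/mol to +3.8 kcal/mol in eight of ten: this step lies inside that span. A next step of this class computed alike: its barrier at B3LYP-D3(BJ)/def2-SVP plus the class's median, give or take 1.0 kcal/mol, is what to expect at B3LYP-D3(BJ)/def2-TZVP: it held in eight of ten or more of these steps. For this step the sum is 6.8 kcal/mol and the barrier at B3LYP-D3(BJ)/def2-TZVP 7.1 kcal/mol: 0.3 kcal/mol apart, within the allowance; without the median added the miss is 3.2 kcal/mol; this step is one of the 30 steps counted.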